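`O=[S@@:3]1[O:5][CH2:7][CH:8]=[CH:2][C@H:9]1c1ccc(Cl)cc1`

The reactant is a six-membered ring whose members run S3, O5, C7, C8, C2, C9 and back to S3. S3 carries an exocyclic oxygen beside the ring oxygen O5. C9, the carbon on the other side of S3, carries a para-chlorophenyl group and one hydrogen. C7, on the far side of O5, is a methylene group, and the ring's one carbon-carbon double bond joins C8 and C2. The aryl group therefore sits directly on a carbon bonded to sulfur, while C7 bears two hydrogens and C8.

The step as drawn is `O=[S@@:3]1[O:5][CH2:7][CH:8]=[CH:2][C@H:9]1c1ccc(Cl)cc1>>O=[S:3]=[O:5].Clc1ccc(/[CH:9]=[CH:2]\[CH:8]=[CH2:7])cc1`. As drawn, from left to right, this step is a retro-hetero-Diels-Alder loss of sulfur dioxide from a sultine to a diene.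

Comparing the two sides, two bonds must break, C9-S3 and C7-O5. O5 stays on S3 and becomes one of the two oxygens of sulfur dioxide. In the drawing, C9-C2 and C8-C7 each rise to a double bond, C2-C8 drops to a single bond, and O5-S3 rises to a double bond. C9 becomes the aryl-bearing end of the diene and C7 its methylene end. S3 and C9 are both drawn as stereocentres, and neither remains one on the product side.

In what follows, energies are given in electronic energy at B3LYP-D3(BJ)/def2-SVP in the gas phase, unless something else is named, and a barrier is counted from the minimum at the reactant end of the path. Likewise, by bond order is meant the Wiberg bond order in the IAO basis, by charge the IAO charge. The path runs in one stage.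

The two bonds to watch along this path are C9-S3, at the aryl-bearing carbon, and C7-O5, at the methylene carbon. At 24% of the stretch of the path in which the bonds change the electronic energy at B3LYP-D3(BJ)/def2-SVP in the gas phase is 9.4 kcal/mol above the minimum at the reactant end of the path, with C9-S3 at 2.15 Å (bond order 0.62), C7-O5 at 1.47 Å (0.89).

Where does the transition state lie? The transition state lies at 53% of the stretch of the path in which the bonds change. How high does it stand? The calculation finds a barrier of 22.6 kcal/mol in electronic energy above the minimum at the reactant end of the path at B3LYP-D3(BJ)/def2-SVP in the gas phase. Beside it stands a barrier of 28.6 kcal/mol in electronic energy above the minimum at the reactant end of the path at ωB97M-V/def2-TZVP//B3LYP-D3(BJ)/def2-SVP in the gas phase. What lengths and bond orders do C9-S3 and C7-O5 have at that point? At 53% of the stretch of the path in which the bonds change the electronic energy at B3LYP-D3(BJ)/def2-SVP in the gas phase is 22.6 kcal/mol above the minimum at the reactant end of the path, with C9-S3 at 2.39 Å (bond order 0.34), C7-O5 at 1.91 Å (0.44). How far has the bond order of the two breaking bonds moved there? The two breaking bonds have made 57% of their change in bond order at the transition state, on average: by that measure (under 40% early, over 60% late) it is central; where it lies on the way, in per cent of the stretch, is another measure. The reacting atoms form a ring of six atoms at the transition state, and its shape is endo.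

On the far side of the transition state, C9 and C7 remain the atoms to look at, each with its bond to S3 or O5. At 76% of the stretch of the path in which the bonds change the electronic energy at B3LYP-D3(BJ)/def2-SVP in the gas phase is 17.6 kcal/mol above the minimum at the reactant end of the path, with C9-S3 at 2.57 Å (bond order 0.15), C7-O5 at 2.28 Å (0.13). The point at 76% of that stretch is not the path's end: its energy stands 8.2 kcal/mol above the minimum at the product end of the path. The calculation gives a 9.4 kcal/mol reaction energy in electronic energy between the minima at the two ends of the path at B3LYP-D3(BJ)/def2-SVP in the gas phase.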